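Could you walk me through what this aryl radical does with the allyl group on its own ring?

How high is the climb for the radical carbon to bond to its own side chain? Begin with the drawn reaction: `O=C(c1c(O)[c:2]c(c(Nc2ccc(cc2Cl)Cl)c1)OC[CH:7]=[CH2:9])N1Cc2c(C1)cccc2>>N(c1ccc(cc1Cl)Cl)c1cc(C(N2Cc3ccccc3C2)=O)c([c:2]2c1OC[C@H:7]2[CH2:9])O`. The drawing shows an attack of an aryl radical on an allyl group that closes a five-membered ring.

Now read the structures, patiently. C2 is the ring carbon that carries the radical. One of its neighbours in the ring bears the oxygen of the allyl ether, and the other bears the hydroxyl group. In the allyl group, C7 is the inner alkene carbon and C9 is the terminal methylene. Between the two drawings, C7-C2 forms and C9-C7 falls to a single bond. In the product, the radical sits on C9, a methylene end outside the new ring.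

The reactant has C9-C7 of length 1.32 Å at the reactant end. How close are C2 and C7 at the saddle, and how far has the alkene bond stretched there? The transition state shows a C7-C2 length of 2.34 Å at the saddle and C9-C7 at 1.34 Å in the transition state. The product, for comparison, has C7-C2 measuring 1.52 Å at the path's product end and C9-C7 at 1.49 Å at the product end.

What does reaching that transition state cost? For the energies, the zero is the reactant-side minimum, with gas-phase free energy (low modes after Grimme, 298 K, 1 atm). The source of the geometries and energies is a neural network potential named OrbMol v2. For this climb the computation finds a barrier of 3.6 kcal/mol. And where does the step finish? The computation gives a reaction energy of -35.1 kcal/mol from start to end of the path. The path was traced from a single initial conformer. The potential approximates ωB97M-V with def2-TZVPD.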